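`C[C:3]#[N+:2][S-:4].C[N:1]=[CH2:9]`

In the nitrile sulfide, C3 carries a methyl group and is triply bonded, as drawn, to N2, which bears the formal positive charge, while S4 at the end of the chain bears the formal negative charge. In the imine, N1 carries a methyl group and is double-bonded to C9, a methylene end. The step as drawn is `C[C:3]#[N+:2][S-:4].C[N:1]=[CH2:9]>>C[C:3]1=[N:2][S:4][N:1](C)[CH2:9]1`. As drawn, from left to right, this step is a 1,3-dipolar cycloaddition of a nitrile sulfide to an imine. This way round is computed here as a rival to the other one; whether partners of these two kinds take it in an experiment is not said here. Two bonds form, C3-C9 and S4-N1. As drawn, C9-N1 drops to a single bond and C3-N2 drops to a double bond. The product is a five-membered ring.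

How high is the barrier to this ring? To which kind of energy does a quoted barrier belong, how does the number move from one kind to the next, and from which zero is it counted? The level is ωB97M-V/def2-TZVP//B3LYP-D3(BJ)/def2-SVP in the gas phase and the energies are given in electronic energy, unless something else is named; a barrier is counted from the separated molecules. For the bare electronic energy, the calculation gives a 17.0 kcal/mol barrier in electronic energy above the separated molecules at ωB97M-V/def2-TZVP//B3LYP-D3(BJ)/def2-SVP in the gas phase. Next comes an 18.2 kcal/mol barrier in electronic energy with zero-point energy above the separated molecules at ωB97M-V/def2-TZVP//B3LYP-D3(BJ)/def2-SVP in the gas phase. The thermal correction then yields a 17.4 kcal/mol barrier in enthalpy above the separated molecules at ωB97M-V/def2-TZVP//B3LYP-D3(BJ)/def2-SVP in the gas phase. Passing to free energy, the computed value is a 29.2 kcal/mol barrier in free energy (harmonic, 1 atm) above the separated molecules at ωB97M-V/def2-TZVP//B3LYP-D3(BJ)/def2-SVP in the gas phase. A separate treatment of the low modes brings a 29.4 kcal/mol barrier in free energy (low modes after Grimme, 1 atm) above the separated molecules at ωB97M-V/def2-TZVP//B3LYP-D3(BJ)/def2-SVP in the gas phase. The standard state of a free energy for dissolved molecules is the fixed concentration, in moles per litre, to which each species is referred. With that reference, the harmonic treatment yields a 27.3 kcal/mol barrier in free energy (harmonic, 1 M) above the separated molecules at ωB97M-V/def2-TZVP//B3LYP-D3(BJ)/def2-SVP in the gas phase. The low-mode treatment in the same reference yields a 27.5 kcal/mol barrier in free energy (low modes after Grimme, 1 M) above the separated molecules at ωB97M-V/def2-TZVP//B3LYP-D3(BJ)/def2-SVP in the gas phase.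

A second count of the same saddle point places it at a 23.6 kcal/mol barrier in electronic energy above the complex of the two partners at ωB97M-V/def2-TZVP//B3LYP-D3(BJ)/def2-SVP in the gas phase. The same starting point carries a 25.6 kcal/mol barrier in free energy (low modes after Grimme, 1 M) above the complex of the two partners at ωB97M-V/def2-TZVP//B3LYP-D3(BJ)/def2-SVP in the gas phase. How far apart do the two zeros lie? Counted from the complex of the two partners the barrier in electronic energy at B3LYP-D3(BJ)/def2-SVP in the gas phase is 8.4 kcal/mol higher than counted from the separated molecules. One caution: in a basis of this size each partner borrows the other's basis functions once the two are close, which lowers the complex and the transition state by a few kcal/mol against the separated molecules (basis-set superposition).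

Where does the step lead? The step has a reaction energy of -21.0 kcal/mol in electronic energy between the minima at the two ends of the path at B3LYP-D3(BJ)/def2-SVP in the gas phase. The path has a reaction energy of -31.5 kcal/mol in electronic energy between the minima at the two ends of the path at ωB97M-V/def2-TZVP//B3LYP-D3(BJ)/def2-SVP in the gas phase.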